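Notes to self on the amino shift in `[NH2:5][C:9](=[O:7])/[C:6](O)=[N:1]\O`. The bonds first: N5-N1 forms and C9-N5 breaks. That is the whole list of bonds made and lost as drawn. With labels the step is `O/[N:1]=[C:6](/O)[C:9](=[O:7])[NH2:5]>>O[N:1]([C:6](O)=[C:9]=[O:7])[NH2:5]`.

Reading the reactant `O/[N:1]=[C:6](/O)[C:9](=[O:7])[NH2:5]`: N5 is the amino nitrogen of the amide group, attached to the carbonyl carbon C9, which carries O7. C9 is joined to C6, and C6 holds a hydroxyl group and the double bond to N1. N1 carries its own hydroxyl group. So N5 and N1 are the two ends of the chain N5, C9, C6, N1, and joining them while N5 is still held by C9 closes a ring of four atoms at the transition state; O7 stays outside that ring.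

Reading the product `O[N:1]([C:6](O)=[C:9]=[O:7])[NH2:5]`: N5 now hangs on N1, which has three single bonds. C6-N1 drops to a single bond. C6-C9 rises to a double bond. C9 has only two neighbours left, C6 and O7, with a double bond drawn to each.

Questions to carry along the path. How high is the climb? Where in the stretch of bond changes does the transition state lie? Where do N5-N1 and C9-N5 each reach the midpoint of their change? Is there any stop on the way?

Conventions, once: barriers are counted from the minimum at the reactant end of the path; unless something else is named they are given in electronic energy, in the gas phase, at B3LYP-D3(BJ)/def2-SVP; and the bond orders are of Wiberg's kind, in the IAO basis.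

Start near the reactant end and look at the gap between the two nitrogens and at the amide bond that still holds N5. In the calculation, 26% into the stretch of the path in which the bonds change, the electronic energy at B3LYP-D3(BJ)/def2-SVP in the gas phase stands at 84.6 kcal/mol above the minimum at the reactant end of the path; N5-N1 is 2.08 Å long (bond order 0.22), C9-N5 is 1.49 Å long (0.94).

Next thing to look for is the top. According to the computed path, the transition state comes at 38% of the stretch of the path in which the bonds change, and judged by how far the bond changes have come, the transition state is central. The saddle point itself stands for a barrier of 95.9 kcal/mol in electronic energy above the minimum at the reactant end of the path at B3LYP-D3(BJ)/def2-SVP in the gas phase. A single point on the same geometry yields a barrier of 96.4 kcal/mol in electronic energy above the minimum at the reactant end of the path at ωB97M-V/def2-TZVP//B3LYP-D3(BJ)/def2-SVP in the gas phase.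

Now the two midpoints, each bond for itself. For the new bond, N5-N1 reaches half of its change at 37% of the stretch of the path in which the bonds change. For the one being given up, C9-N5 reaches half of its change at 50% of that stretch.

On the question of a stop along the way, the path runs in one stage.

Finally the product end, where the things to check are whether N5 still has any hold on C9 and what the nitrogen-nitrogen distance has become. There, 99% into the stretch of the path in which the bonds change, the electronic energy at B3LYP-D3(BJ)/def2-SVP in the gas phase stands at 68.0 kcal/mol above the minimum at the reactant end of the path; N5-N1 is 1.42 Å long (bond order 1.02), C9-N5 is 2.35 Å long (0.09).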